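What has to be made and what has to be broken in `C(#N)c1c2N=CN([C:1](c2c(nc1OC)C)=[CH2:4])Cc1ccccc1.C[CH:5]C>>[CH2:4]([CH:5](C)C)[C:1]1N(C=Nc2c(C#N)c(OC)nc(C)c12)Cc1ccccc1`? C4-C5 forms and C4-C1 drops to a single bond; the drawn structures show no bond that breaks outright. As drawn, the step is an attack of a carbon radical at the methylene carbon of a vinyl arene. The substrate carries its methylene group, C4, on C1, and C1 is joined to the ring nitrogen that bears the benzyl group. The isopropyl radical brings C5, its central carbon. In the product C5 is bonded to C4, and the unpaired electron is drawn on C1.

What has to be known next? How high is the barrier to joining C4 and C5? Is that one number, or does it depend on the kind of energy and on the zero?

A barrier needs a stated convention first: gas-phase electronic energy is meant, measured from the separated molecules, if nothing else is said. OrbMol v2 (a neural network potential) yielded energies and coordinates. On that footing this step has a 2.6 kcal/mol barrier, in electronic energy, above the isolated molecules. One initial conformer lies behind the barrier.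

A sceptic asks what bare electronic energy leaves out. What does free energy make of the same saddle point? Before that number can be trusted, its handling of soft vibrations must be known. The treatment of low modes after Grimme gives each vibration an entropy between that of a harmonic oscillator and that of a free rotor, closer to the rotor the softer the vibration, while zero-point energy and enthalpy stay harmonic. With the low modes treated so, this step has a 17.3 kcal/mol barrier, in free energy (low modes after Grimme, 1 atm and 298 K), above the isolated molecules. The barrier from the separate molecules rises by 14.7 kcal/mol when free energy is used instead of electronic energy.

One question remains open. Does the zero have to be the separated molecules, or can the count begin at the minimum that the two partners form with each other? The calculation gives the step an 8.3 kcal/mol barrier, in electronic energy, above the complex of the two partners. The electronic barrier is 5.7 kcal/mol higher from the complex of the two partners than from the isolated molecules. The same saddle point also carries a 10.6 kcal/mol barrier, in free energy, above the complex of the two partners.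

And where does the step lead? This step has a -27.2 kcal/mol reaction energy, in electronic energy, from the first minimum to the last (counted from the reactants' complex, not from the separate molecules). The potential imitates ωB97M-V in def2-TZVPD. The energy of the separated reactants was raised by four tenths of a kcal/mol, to match DFT on similar steps.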